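Bonds to make and break, read straight off `COC(=O)c1ccc([C:5]#[N+:4][CH-:8][C:2](C)=[CH2:6])cc1>>COC(=O)c1ccc([C:5]2=[N:4][CH:8]=[C:2](C)[CH2:6]2)cc1`: C5-C6 forms, and the drawn changes elsewhere are changes of order between atoms that stay bonded. The step drawn here, read from left to right, is a 1,5-electrocyclisation of a C-vinyl nitrile ylide.

Left side: a molecule with no net charge, but with formal charges on neighbouring atoms, plus on N4 and minus on C8. Its chain starts at a benzene ring and runs through C5, which is triple-bonded to N4, then on from N4 to C8, from C8 to C2, and from C2 by a double bond to C6. The benzene ring carries a methyl ester para to C5. C8 has one hydrogen, C2 has a methyl group, and C6 is a methylene end with two hydrogens.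

Right side: an uncharged five-membered ring with one nitrogen and four carbons. C5-C6 closes it by joining the two ends of the chain. C2-C6 drops to a single bond. C8-C2 rises to a double bond. C5-N4 is triple on the left and double on the right, and the formal charges on N4 and C8 are gone. C6 is the one ring atom with two hydrogens and no double bond. C5 now has three neighbours: N4, C6 and a carbon of the benzene ring.

Only the level of the energy changes: the geometries are those of B3LYP-D3(BJ)/def2-SVP; the energies are electronic, in the gas phase; a reaction energy is the difference between the reactant and the product, each at its lowest located minimum. This step's reaction energy reads -47.4 kcal/mol at M06-2X/def2-TZVP and -51.0 kcal/mol at ωB97M-V/def2-TZVP, a shift of -3.6 kcal/mol. In this class, with 99 steps counted, the median shift is -3.9 kcal/mol and eight of ten fall between -4.2 kcal/mol and -3.2 kcal/mol; this step, one of those counted, lies inside that span. As to a further step of the class, the estimate of the reaction energy at ωB97M-V/def2-TZVP is the value at M06-2X/def2-TZVP less 3.9 kcal/mol, with a margin of 0.7 kcal/mol, as far as that span reaches from the median; that margin is on the change of level alone. This step by the rule: -47.4 kcal/mol less 3.9 kcal/mol comes to -51.3 kcal/mol; at ωB97M-V/def2-TZVP the calculation gives -51.0 kcal/mol, a gap of 0.3 kcal/mol, inside the margin.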